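Bonds to make and break, by atom label, in this step: `FC(F)[C:1]#[N+:5][S-:7].N#CC/[N:2]=[CH:6]/c1ccccc1>>N#CC[N:2]1[S:7][N:5]=[C:1](C(F)F)[C@@H:6]1c1ccccc1`.

The step drawn here, read from left to right, is a 1,3-dipolar cycloaddition of a nitrile sulfide to an imine. This way round is one of two ways in which these two partners could add; calculation alone does not settle which way such partners take in an experiment.

Two bonds form, C1-C6 and S7-N2, and none breaks outright. C1-N5 is drawn triple in the left-hand molecule and double in the product, and C6-N2 drops to a single bond. The nitrile sulfide is a chain of C1, N5 and S7, with a difluoromethyl group on C1. N5 carries the formal plus charge and S7 the formal minus charge. S7 has N5 as its one neighbour. In the imine, C6 carries a phenyl group and one hydrogen, and N2 carries a methylene group that ends in a cyano group.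

The product is one neutral molecule with a five-membered ring. Starting from N2, the ring runs through S7, N5, C1 and C6, and back to N2. Neither N5 nor S7 carries a formal charge here. C6 is now bound to C1, N2, the phenyl group and its hydrogen, and the product is drawn with one defined configuration at that carbon. S7 has two nitrogen neighbours, N2 and N5, and N2 has three neighbours: S7, C6 and the methylene carbon.

The energies are electronic, in the gas phase; only the level of the energy changes: the geometries are those of B3LYP-D3(BJ)/def2-SVP; reaction energies are differences between the separate, relaxed molecules of the two sides. From B3LYP-D3(BJ)/def2-SVP to ωB97M-V/def2-TZVP this step's reaction energy goes from -31.1 kcal/mol to -40.1 kcal/mol; that is a shift of -9.0 kcal/mol. Within the class, over 69 counted steps, the median shift is -5.4 kcal/mol and eight of ten fall between -6.8 kcal/mol and -4.4 kcal/mol; not among those counted, this step lies under that span. For a further step of this class, its reaction energy at B3LYP-D3(BJ)/def2-SVP less 5.4 kcal/mol stands for the one at ωB97M-V/def2-TZVP, with a margin of 1.4 kcal/mol (how far the span above reaches from its median); that margin is on the change of level alone. Worked on this step, -31.1 kcal/mol less 5.4 kcal/mol makes -36.5 kcal/mol, against -40.1 kcal/mol at ωB97M-V/def2-TZVP, 3.6 kcal/mol away, outside the margin.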